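Let us start with what the drawing tells us. In the hydrogen member, `N[CH2:4][OH:9]` meets `C[C:1]#[N:5]`; in the hydroxy member the partner of the nitrile is `N[CH:4](O)[OH:9]`. C4 carries an amino group, the oxygen O9 with its hydrogen H9, the hydrogen H4, and one further group. That further group is what we change: a hydrogen in one case, a hydroxy group in the other. It sits directly on C4, an atom that gives up a bond. The nitrile carbon C1 carries a methyl group in both cases. On paper the bookkeeping is this: `N[CH2:4][OH:9].C[C:1]#[N:5]>>N[CH:4]=[O:9].C/[CH:1]=[N:5]/[H]`. C4-H4 breaks and O9-H9 breaks, while H4-C1 forms and H9-N5 forms. The reacting atoms close a ring of six at the transition state.

What would we guess from the drawing alone? The forecaster pictured H4 leaving C4 with hydride-like character, and it reasoned that C4 would then take on positive character. It expected a second lone-pair donor on C4 to spread that developing charge. The forecaster thought that the carbonyl product of the hydroxy member would be the better stabilized one, and that part of this would already be felt at the transition state. It judged the inductive pull of the hydroxy group on H4 to be the smaller effect.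

Now we need energies, and a convention for them: energies are given in electronic energy at ωB97M-V/def2-TZVP//B3LYP-D3(BJ)/def2-SVP in the gas phase, unless something else is named, and a barrier is counted from the complex of the two partners. On the barriers, the blind forecast that the hydroxy member would have the lower barrier does not hold: the barrier in electronic energy above the complex of the two partners at ωB97M-V/def2-TZVP//B3LYP-D3(BJ)/def2-SVP in the gas phase for the hydrogen member, 43.4 kcal/mol, and that for the hydroxy member, 43.0 kcal/mol, are about the same. Going from one member to the other, the barrier in electronic energy above the complex of the two partners at ωB97M-V/def2-TZVP//B3LYP-D3(BJ)/def2-SVP in the gas phase of the hydroxy member and that of the hydrogen member lie 0.4 kcal/mol apart, which counts as about the same.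

Next we look at each transition state, and for that we note that charges are IAO charges and bond orders are Wiberg bond orders in the IAO basis, at B3LYP-D3(BJ)/def2-SVP. The changed group stands on C4. We ask about C4-H4 and its counterpart H4-C1. The calculation finds that C4-H4 and H4-C1 are about equally far along at the transition state of the hydroxy member. For the proton side, O9-H9 and H9-N5 are about equally far along at the transition state of the hydroxy member. Turning to the other case, at the transition state of the hydrogen member, H4-C1, H9-N5, C4-H4 and O9-H9 are about equally far along. As for the place on the path, the transition state is central in both members. Setting the two side by side, the calculation finds that the two members are about the same in the share of its change in bond order that H4-C1 has made, the share of its change in bond order that H9-N5 has made, the share of its change in bond order that C4-H4 has made, the share of its change in bond order that O9-H9 has made, the charge on H4, the charge on O9, the charge on H9, the charge on N5 and the charge on C1, all at the transition state.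

What differs, then? Look at the carbon that bears the change: the charge on C4 at the transition state of the hydrogen member, 0.20 e, is more negative than that at the transition state of the hydroxy member, 0.48 e. And where the step ends, the calculation finds that the reaction energy in electronic energy between the minima at the two ends of the path at ωB97M-V/def2-TZVP//B3LYP-D3(BJ)/def2-SVP in the gas phase for the hydrogen member, -9.7 kcal/mol, is higher than that for the hydroxy member, -19.3 kcal/mol.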